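Take the step as drawn: `N#Cc1ccc(-c2nc([S@:6]([CH2:5][CH:8]=[CH2:3])=[O:4])nc3[nH]cnc23)cc1>>c1cc(C#N)ccc1-c1nc([S:6][O:4][CH2:3][CH:8]=[CH2:5])nc2c1nc[nH]2`. Look at what sits on the reacting atoms. S6 carries O4 and the methylene carbon C5, and its third bond goes to a ring carbon that has a ring nitrogen on each side. That ring is six-membered and fused to a five-membered ring, and a phenyl ring with a cyano group sits on another of its carbons. C5 is joined to C8, and C8 is doubly bonded to C3, a methylene carbon at the tip of the chain. So S6 holds an oxygen and a three-carbon chain with a double bond at its far side.

What has to change? C3-O4 forms and C5-S6 breaks. In the product, O4 stands between S6 and C3, and C5 is no longer bonded to sulfur. You can also read three changes of bond order off the drawing: S6-O4 becomes single, C3-C8 drops to a single bond, and C8-C5 becomes a double bond. The reaction is a [2,3]-sigmatropic shift of an allyl sulfoxide.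

That leaves open questions. How long are the forming and breaking bonds at the saddle point? How far has each one changed there? And what does the step cost?

Begin with the breaking bond. The reactant has C5-S6 of length 1.84 Å at the path's reactant end, and the saddle point has C5-S6 at 2.39 Å in the transition state. Now the new bond: the saddle point shows C3-O4 measuring 2.03 Å in the transition state, and the product has C3-O4 measuring 1.45 Å in the path's last minimum.

How do these two bonds look in terms of bond order? Note that GFN2-xTB supplied the bond orders, of Wiberg's kind. The optimised structure of the transition state has a C3-O4 bond order of 0.33 at the transition state and a C5-S6 bond order of 0.37. Within the three-carbon chain, you find a C8-C5 bond order of 1.48 and a C3-C8 bond order of 1.46. The sulfur-oxygen link comes out with an S6-O4 bond order of 1.63.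

Now to the energies, and here you need the ground rules: the zero is the minimum on the reactant side, in gas-phase electronic energy, if nothing else is said. A neural network potential named OrbMol v2 gave both geometries and energies. How high is the climb to this saddle point? The computation finds a 22.9 kcal/mol barrier. And where does the step finish? For the step as drawn, you have a reaction energy of -4.0 kcal/mol between the minima at either end. The barrier rests on a single initial conformer. The potential imitates ωB97M-V in def2-TZVPD. One shift fitted to DFT on related steps lowered the energy of the saddle point by three tenths of a kcal/mol. The sign of the gas-phase reaction energy is no guide to solution, where an allylic sulfoxide is as a rule favoured over its sulfenate, though less so with an electron-poor ring on sulfur.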